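What changes between the two sides of this step, and how high is its barrier?

Start with the groups on the reacting atoms in the drawing, `CC(C)[C:9](=[O:8])[SiH3:5]>>CC(C)[C:9][O:8][SiH3:5]`: C9 carries an isopropyl group, Si5 and a double bond to O8, and Si5 carries three hydrogens. The step drawn here, read from left to right, is a 1,2-shift of silicon from carbon to oxygen in an acylsilane. On the left, C9 is the carbonyl carbon of the acylsilane, and O8 is a terminal oxygen bonded to C9 alone. On the right stands a carbene: C9 has two bonds as drawn, one to the isopropyl group and one to O8. O8 bridges C9 and Si5. Si5-C9 breaks, Si5-O8 forms, and C9-O8 drops to a single bond. Neither side carries a formal charge.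

The barriers told here are electronic energies, all at B3LYP-D3(BJ)/def2-SVP; the zero of every barrier is the reactant at its lowest located minimum; the structures are the gas-phase ones throughout, and a solvent model is laid on them in single-point calculations. For this step the calculation gives a barrier of 37.4 kcal/mol in the gas phase and of 38.4 kcal/mol in a conductor-like polarizable continuum model of acetonitrile, and the shift is +1.0 kcal/mol. Taking the 105 counted steps of the class together, the barrier shifts by a median of +1.0 kcal/mol, in eight of ten steps by +0.2 kcal/mol to +1.7 kcal/mol; this step is one of the counted; it lies within that span. Where a further step of this class comes in, the barrier in the gas phase plus 1.0 kcal/mol serves as the estimate of the one in the conductor-like model of acetonitrile; the margin that goes with the estimate is 0.8 kcal/mol (so far does the span reach from its median); the margin speaks of the shift alone and leaves open whether the continuum model is right; at 0.8 kcal/mol the margin is over half of the median's 1.0 kcal/mol: the rule says which way the barrier shifts rather than how far. For the step at hand, 37.4 kcal/mol plus 1.0 kcal/mol gives 38.4 kcal/mol, the very value computed in the conductor-like model of acetonitrile, to the tenth; without the 1.0 kcal/mol of the rule the gap is 1.0 kcal/mol. With the geometries unchanged, a better level, ωB97M-V/def2-TZVP, gives this step a gas-phase barrier of 30.2 kcal/mol.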